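`CC(=O)N(C)c1cc[c:8](-[c:9]2[n:2][o:5][c:6](=O)[o:7]2)o1`

The reactant holds a five-membered dioxazolone ring with a furan ring attached to it. The dioxazolone ring runs C9, N2, O5, C6, O7: C9 is double-bonded to N2, C6 carries a carbonyl oxygen, and O5 and O7 are the two ring oxygens. C8 is the furan carbon bonded to C9, and the other carbon next to the furan oxygen carries a methylated acetamido group. The step as drawn is `CC(=O)N(C)c1cc[c:8](-[c:9]2[n:2][o:5][c:6](=O)[o:7]2)o1>>CC(=O)N(C)c1cc[c:8]([N:2]=[C:9]=[O:7])o1.O=[C:6]=[O:5]`. As drawn, from left to right, this step is a loss of carbon dioxide from a dioxazolone to an isocyanate (the Lossen type).

C8-N2 forms, while C8-C9, N2-O5 and C6-O7 break. C9-O7 rises to a double bond, and so does O5-C6. C9 ends up in the isocyanate and C6 in carbon dioxide.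

The forecaster reasoned that the weak N2-O5 bond would stretch first and trigger everything else. It reasoned that C6-O7 would already be lengthened at the saddle point, with C8-N2 only loosely begun. The forecaster pictured two stages, with ring fragmentation first and migration second. The forecaster judged the saddle point central, with substantial bond reorganization. The forecaster argued that the acetamido group should make C8 a good migrating carbon and trim the barrier slightly.

Now for the calculation. The level is B3LYP-D3(BJ)/def2-SVP in the gas phase, the energies are given in electronic energy and a barrier is counted from the minimum at the reactant end of the path, unless something else is named. The bond orders are of Wiberg's kind, in the IAO basis. The atoms to watch are C8, N2, O5 and O7: at 2% of the stretch of the path in which the bonds change, the electronic energy at B3LYP-D3(BJ)/def2-SVP in the gas phase is 12.0 kcal/mol above the minimum at the reactant end of the path, with C8-N2 at 2.33 Å (bond order 0.03), C8-C9 at 1.47 Å (1.01), N2-O5 at 1.52 Å (0.92), C6-O7 at 1.49 Å (0.85).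

Where does the transition state lie? The transition state comes at 28% of the stretch of the path in which the bonds change. The blind forecast that the transition state would be central holds: judged by how far the bond changes have come at the transition state, 42% on average (under 40% early, over 60% late), the transition state is central; the per cent of the stretch says where it lies on the way, which is another measure. At N2 and C6, N2-O5 and C6-O7 are about equally far along at the transition state, and at the transition state, C8-N2 is less advanced than C6-O7.

How high is this saddle point? The calculation gives a 42.1 kcal/mol barrier at ωB97M-V/def2-TZVP//B3LYP-D3(BJ)/def2-SVP in the gas phase, in electronic energy, above the minimum at the reactant end of the path. Beside it stands a 37.4 kcal/mol barrier at B3LYP-D3(BJ)/def2-SVP in the gas phase, in electronic energy, above the minimum at the reactant end of the path. The blind forecast of 30.0 kcal/mol for the barrier in electronic energy above the minimum at the reactant end of the path at B3LYP-D3(BJ)/def2-SVP in the gas phase came out 7.4 kcal/mol too low.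

In what sequence do the bonds change? The blind forecast that C6-O7 would change before C8-N2 along the path holds: along the path C6-O7 changes before C8-N2. Within the dioxazolone ring, along the path C6-O7 and N2-O5 change together. The midpoints of these two bonds are plain: N2-O5 is half changed at 22% of the stretch of the path in which the bonds change, and C6-O7 is half changed at 21% of that stretch. At C8, along the path C8-N2 changes before C8-C9: C8-N2 is half changed at 47% of the stretch of the path in which the bonds change, and C8-C9 is half changed at 68% of that stretch. As for the shape of the path, the blind forecast that the path would run in two stages does not hold: along the path the bonds change in one stage.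

Next, the bonds to look at are C8-N2 and C8-C9: at 74% of the stretch of the path in which the bonds change, the electronic energy at B3LYP-D3(BJ)/def2-SVP in the gas phase is 0.4 kcal/mol below the minimum at the reactant end of the path, with C8-N2 at 1.47 Å (bond order 0.88), C8-C9 at 1.67 Å (0.45), N2-O5 at 2.63 Å (0.00), C6-O7 at 2.43 Å (0.02).

The point at 74% of that stretch is not the path's end: its energy stands 47.6 kcal/mol above the minimum at the product end of the path. The step has a -48.0 kcal/mol reaction energy at B3LYP-D3(BJ)/def2-SVP in the gas phase, in electronic energy, between the minima at the two ends of the path.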